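Note to self, start with the groups at the reacting atoms in the reactant, `C[C:3]([CH3:4])=[C:1](C)[CH-:6][N+:2]#[C:10]c1ccc(C#N)cc1`: C4 is a methyl carbon on C3, C3 carries a second methyl group, and C10 carries a para-cyanophenyl group. The product side is `C[C:3](=[CH2:4])/[C:1](C)=[CH:6]\[N:2]=[CH:10]\c1ccc(C#N)cc1`. The step drawn here, read from left to right, is a [1,6] shift of hydrogen from a methyl group, cis to the dipole on the far carbon of the vinyl group, to the nitrile carbon of a C-vinyl nitrile ylide, giving a 2-azatriene.

Now the reactant atom by atom. C3 is double-bonded to C1, and C1 has a methyl group of its own and is joined to C6. C6 carries one hydrogen and the formal negative charge. It is bonded to N2, which has the formal positive charge and a triple bond to C10. In the ylide, C10 has no hydrogen. The chain C4, C3, C1, C6, N2, C10 has six atoms, with H4 on C4 at one end.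

The H4-C4 bond breaks and the H4-C10 bond forms: H4 passes from C4 to C10. C4-C3 rises to a double bond, which leaves a methylene end on C3. C3-C1 drops to a single bond. C1-C6 rises to a double bond. The triple bond at C10 is drawn as a double bond to nitrogen in the product, where C10 bears the former H4 and the aryl group. The product is drawn with no formal charges. Across C1-C6 in the product, C3 and N2 are drawn cis.

Every barrier is taken from the reactant at its lowest located minimum; the level is B3LYP-D3(BJ)/def2-SVP throughout, and the kind of energy is electronic; the geometries are those optimised in the gas phase, and a solvent model enters by single-point energies on them. This step has a barrier of 12.9 kcal/mol in a conductor-like polarizable continuum model of acetonitrile and one of 13.3 kcal/mol in the SMD (solvation model based on density) continuum model of acetonitrile, and the shift is +0.4 kcal/mol. Taking the 166 counted steps of the class together, the shift of the barrier has +0.6 kcal/mol as its median and +0.5 kcal/mol to +0.8 kcal/mol as the span of eight in ten; this step, itself counted, lies below that span. Turning to a further step of this class, add 0.6 kcal/mol to its barrier in the conductor-like model of acetonitrile to estimate the one in the SMD model of acetonitrile, plus or minus 0.2 kcal/mol, the farthest that the span runs from its median; such a margin leaves each model's own error aside. Taking this step as the case, 12.9 kcal/mol plus 0.6 kcal/mol is 13.5 kcal/mol, while the SMD model of acetonitrile gives 13.3 kcal/mol; the gap, 0.2 kcal/mol, lies inside the margin; with nothing added the gap would be 0.4 kcal/mol; the margin goes by the span's longer side, so a step past the end that lies nearer the median may still be inside it.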